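I start with the bonds. In `C=CC[N+:4](=[CH2:5])[O-:2].COC(OC)[CH:3]=[CH2:7]>>C=CC[N:4]1[CH2:5][CH2:7][C@@H:3](C(OC)OC)[O:2]1`, C5-C7 and O2-C3 have to form. C5-N4 drops to a single bond. C7-C3 drops to a single bond. As drawn, I have no bond to break outright.

As drawn, from left to right, this step is a 1,3-dipolar cycloaddition of a nitrone to an alkene.

I read the atoms one by one. C5 is the methylene end of the nitrone, and it joins C7, the methylene end of the alkene. O2 joins C3, the carbon that bears the dimethoxymethyl group. N4 keeps its allyl group. The product holds a ring of five atoms: N4, C5, C7, C3 and O2.

Now the saddle point between the two sides. The reacting atoms there form a ring of five atoms, in the endo arrangement. I take that saddle point and the minima on both sides as optimised at B3LYP-D3(BJ)/def2-SVP in gas phase. Every other level I use is a single point on those geometries.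

How high is the barrier? How much energy does the step release? And how far do those two numbers differ from level to level?

I begin at the geometry's own level, and what follows is electronic energy at B3LYP-D3(BJ)/def2-SVP in the gas phase, with each barrier counted from the separated molecules, wherever nothing else is named. The calculation gives a 3.3 kcal/mol barrier at B3LYP-D3(BJ)/def2-SVP in the gas phase, in electronic energy, above the separated molecules. For the step as a whole I note a reaction energy of -35.7 kcal/mol at B3LYP-D3(BJ)/def2-SVP in the gas phase, in electronic energy, between the separate, relaxed molecules of the two sides.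

I go one basis set at a time, so I turn to B3LYP-D3(BJ)/6-31G(d). Here I find a 2.7 kcal/mol barrier at B3LYP-D3(BJ)/6-31G(d)//B3LYP-D3(BJ)/def2-SVP in the gas phase, in electronic energy, above the separated molecules. The step carries a reaction energy of -37.5 kcal/mol at B3LYP-D3(BJ)/6-31G(d)//B3LYP-D3(BJ)/def2-SVP in the gas phase, in electronic energy, between the separate, relaxed molecules of the two sides. Set against B3LYP-D3(BJ)/def2-SVP, B3LYP-D3(BJ)/6-31G(d)//B3LYP-D3(BJ)/def2-SVP moves the barrier, counted from the separated molecules, by 0.6 kcal/mol: the two values count as about the same; both barriers are in electronic energy in the gas phase.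

Next I take B3LYP/6-31G(d). Its saddle point stands at an 11.1 kcal/mol barrier at B3LYP/6-31G(d)//B3LYP-D3(BJ)/def2-SVP in the gas phase, in electronic energy, above the separated molecules. The two sides are separated by a reaction energy of -30.8 kcal/mol at B3LYP/6-31G(d)//B3LYP-D3(BJ)/def2-SVP in the gas phase, in electronic energy, between the separate, relaxed molecules of the two sides. Set against B3LYP-D3(BJ)/def2-SVP, B3LYP/6-31G(d)//B3LYP-D3(BJ)/def2-SVP raises the barrier, counted from the separated molecules, by 7.8 kcal/mol; both barriers are in electronic energy in the gas phase.

Now one functional after another, starting with PBE0-D3(BJ)/def2-TZVP. I write down a 7.1 kcal/mol barrier at PBE0-D3(BJ)/def2-TZVP//B3LYP-D3(BJ)/def2-SVP in the gas phase, in electronic energy, above the separated molecules. Beside it goes a reaction energy of -37.1 kcal/mol at PBE0-D3(BJ)/def2-TZVP//B3LYP-D3(BJ)/def2-SVP in the gas phase, in electronic energy, between the separate, relaxed molecules of the two sides. Set against B3LYP-D3(BJ)/def2-SVP, PBE0-D3(BJ)/def2-TZVP//B3LYP-D3(BJ)/def2-SVP raises the barrier, counted from the separated molecules, by 3.8 kcal/mol; both barriers are in electronic energy in the gas phase.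

Then comes ωB97X-D/def2-TZVP. The calculation has an 11.2 kcal/mol barrier at ωB97X-D/def2-TZVP//B3LYP-D3(BJ)/def2-SVP in the gas phase, in electronic energy, above the separated molecules. I add a reaction energy of -35.4 kcal/mol at ωB97X-D/def2-TZVP//B3LYP-D3(BJ)/def2-SVP in the gas phase, in electronic energy, between the separate, relaxed molecules of the two sides. Set against B3LYP-D3(BJ)/def2-SVP, ωB97X-D/def2-TZVP//B3LYP-D3(BJ)/def2-SVP raises the barrier, counted from the separated molecules, by 7.9 kcal/mol; both barriers are in electronic energy in the gas phase.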